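The forecaster thought first of a ring closure in which an ylide adds across a triple bond. I follow its reasoning before I let any number in.

The structures as drawn. Partner A is `[CH2-:7]/[N+:4](C)=[CH:8]/C#N`, which bears N4, C7 and C8, and partner B is `C[C:9]#[C:2]SC`, which bears C2 and C9. In partner A, N4 carries a methyl group and the formal positive charge. C7 is a methylene end with the formal negative charge. C8 carries the cyano group. In partner B, C2 carries the methylthio group and C9 carries a methyl group. The product is `CS[C:2]1=[C:9](C)[C@@H:8](C#N)[N:4](C)[CH2:7]1`, a five-membered ring. C7-C2 forms. C8-C9 forms. I note that as given and move on.

Now the forecaster's case. The forecaster reasoned that C7 should be the more nucleophilic and more open end of the ylide. It reasoned that the cyano group on C8 would spread the charge and make that end less nucleophilic. The forecaster argued that the sulfur lone pair would push electron density onto C9, so that C2 should be the more electrophilic end of the alkyne. The forecaster concluded that C7-C2 would be the shorter contact at the saddle point and that C8-C9 would be the longer one. On the barrier, the forecaster judged that such ylides should be reactive but that the cyano group would temper this one. It thought that an alkyne with donating groups would give only a moderate orbital match. It expected alkynes to be poorer partners than alkenes. The forecaster assumed that the step should release much energy, and it expected the forming bonds to be long still, so it expected a transition state that sits early.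

Enough of that. I turn to the optimised saddle point and take the bonds one at a time. I start at the cyano-bearing end, where the geometry has a C8-C9 distance of 2.47 Å at the transition state. On this contact, the forecast of 2.55 Å for C8-C9 is 0.08 Å longer than the calculated value and counts as a hit. Next the methylene end, where I find a C7-C2 distance of 2.39 Å. The forecast of 2.20 Å for C7-C2 is 0.19 Å shorter than the calculated value.

Lengths alone do not tell me how much bonding there is. I need bond orders. A convention for them: by bond order is meant the Wiberg bond order in the IAO basis, by charge the IAO charge, at B3LYP-D3(BJ)/def2-SVP. With that fixed, the bond order of C8-C9 at the transition state, 0.20, and that of C7-C2, 0.23, are about the same. As a measure of progress, on average the two forming bonds stand at 22% of their change in bond order at the transition state. Where does that put the saddle point along the path? The blind forecast that the transition state would be early holds: this is an early transition state.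

What does it cost to get there? I fix the bookkeeping for energies: barriers are counted from the separated molecules; unless something else is named they are given in electronic energy, in the gas phase, at PBE0-D3(BJ)/def2-TZVP//B3LYP-D3(BJ)/def2-SVP. I split the climb into its parts, and the 6.6 kcal/mol of electronic energy to distort partner A, the 8.5 kcal/mol of electronic energy to distort partner B and the electronic interaction energy of -17.1 kcal/mol between them add up to the barrier of -2.0 kcal/mol in electronic energy above the separated molecules at B3LYP-D3(BJ)/def2-SVP in the gas phase. That is the level of the geometry. I check how the functional and the basis set act on it: with the saddle point and the minima on both sides kept as optimised at B3LYP-D3(BJ)/def2-SVP, the barrier in electronic energy above the separated molecules in the gas phase comes to -2.0 kcal/mol at B3LYP-D3(BJ)/def2-SVP, 0.6 kcal/mol at B3LYP-D3(BJ)/def2-TZVP, 0.5 kcal/mol at ωB97M-V/def2-TZVP, 1.2 kcal/mol at ωB97X-D/6-311+G(d,p) and -1.0 kcal/mol at PBE0-D3(BJ)/def2-TZVP. The end of the path I also want, and the computed value is a reaction energy of -76.7 kcal/mol in electronic energy between the separate, relaxed molecules of the two sides at PBE0-D3(BJ)/def2-TZVP//B3LYP-D3(BJ)/def2-SVP in the gas phase. I come back to the climb itself, for which the calculation has a barrier of -1.0 kcal/mol in electronic energy above the separated molecules at PBE0-D3(BJ)/def2-TZVP//B3LYP-D3(BJ)/def2-SVP in the gas phase. For the height, the blind forecast of 13.0 kcal/mol for the barrier in electronic energy above the separated molecules at PBE0-D3(BJ)/def2-TZVP//B3LYP-D3(BJ)/def2-SVP in the gas phase lies 14.0 kcal/mol over the calculated value.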